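What happens in the step `C/C=[CH:1]\[CH2:6]/[CH:5]=[N:2]/N>>C/C=[CH:1]\[N:2](N)[CH:5]=[CH2:6]`, how high is its barrier, and what does its transition state look like?

The forecaster pictured a thermal shift of a vinylic group across an imine. The structures show what has to move. In the reactant, C1 belongs to an alkene and is bonded to the saturated carbon C6, which is bonded in turn to C5 of the imine. C5 carries a double bond to N2, and N2 carries an amino group. In the product, C1 is bonded to N2 and the amino group is still in place. So C1-N2 forms and C6-C1 breaks, C5-N2 drops to a single bond, and C6-C5 rises to a double bond. The reacting atoms C1, C6, C5 and N2 form a ring of four atoms at the transition state.

The forecaster reasoned that such a shift would have no low-energy concerted pathway with retention. The step should need either an awkward geometry at C1 or appreciable diradical character. A shift of a vinylic carbon should be intrinsically difficult, and the four-membered array was expected to give poor overlap between the breaking and the forming bond. The amino group was thought to make N2 a somewhat better acceptor for the incoming C1. The methyl-bearing carbon next to C1 was thought to allow some delocalisation of radical character. The forecaster judged that these two effects would ease the step a little and would leave it hard.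

For the look of the transition state, the forecaster reasoned that a conjugated hydrazone beside an isolated alkene and an enamine-type nitrogen bearing two alkenyl groups should be of broadly similar stability. The transition state should therefore sit near the middle of the path. Both partial bonds were expected to be long and roughly comparable. The breaking C6-C1 was expected to be slightly longer than the forming C1-N2 because the carbon-carbon bond should be the longer one to begin with.

Now the energies. Energies are given in electronic energy at ωB97M-V/def2-TZVP//B3LYP-D3(BJ)/def2-SVP in the gas phase, unless something else is named, and a barrier is counted from the minimum at the reactant end of the path. On the geometries optimised at B3LYP-D3(BJ)/def2-SVP, the saddle point's and those of the minima on both sides, the barrier in electronic energy above the minimum at the reactant end of the path in the gas phase comes to 72.6 kcal/mol at B3LYP-D3(BJ)/def2-SVP, 74.7 kcal/mol at M06-2X/def2-TZVP and 75.3 kcal/mol at ωB97M-V/def2-TZVP. The blind forecast of 48.0 kcal/mol for the barrier in electronic energy above the minimum at the reactant end of the path at ωB97M-V/def2-TZVP//B3LYP-D3(BJ)/def2-SVP in the gas phase was 27.3 kcal/mol too low. The step comes with a 9.3 kcal/mol reaction energy in electronic energy between the minima at the two ends of the path at ωB97M-V/def2-TZVP//B3LYP-D3(BJ)/def2-SVP in the gas phase. At this level the product lies further above the reactant than the forecaster's guess of broadly similar stability suggested. The path runs in one stage.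

Next, the geometry, beginning with the new bond. The path has C1-N2 at 1.40 Å at the product end of the path and C1-N2 at 1.57 Å at the transition state. The forecast of 2.05 Å for C1-N2 was 0.48 Å too long. For the breaking bond, the optimised structures give C6-C1 at 1.50 Å at the reactant end of the path and C6-C1 at 1.83 Å at the transition state. The forecast of 2.15 Å for C6-C1 was 0.32 Å too long.

The last question is how far each bond has come, and for this by bond order is meant the Wiberg bond order in the IAO basis, by charge the IAO charge, at B3LYP-D3(BJ)/def2-SVP. The saddle point has a bond order of 0.77 for C1-N2 at the transition state and a bond order of 0.65 for C6-C1. The other two bonds of the ring show a bond order of 1.21 for C6-C5 and a bond order of 1.53 for C5-N2. The charges on the ring atoms are -0.13 e on C1 at the reactant end of the path, -0.25 e on C6 and -0.16 e on N2. The same atoms then carry -0.02 e on C1 at the transition state, -0.33 e on C6 and 0.03 e on N2. In terms of progress, C1-N2 stands at 70% of its change in bond order, and C6-C1 stands at 37% of its change in bond order. At the transition state, C6-C1 is less advanced than C1-N2. On average the two forming and breaking bonds stand at 53% of their change in bond order at the transition state. The blind forecast that the transition state would be central holds: this is a central transition state.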